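Which bonds have to be made and broken in `C/[N+:7]([CH2-:5])=[CH:9]\[C:4](C)=O.C1CC1[C:8]#[CH:2]>>C[N:7]1[CH2:5][C:8](C2CC2)=[CH:2][C@@H:9]1[C:4](C)=O`? The step drawn here, read from left to right, is a 1,3-dipolar cycloaddition of an azomethine ylide to an alkyne. Two bonds form, C9-C2 and C5-C8, and none breaks.

What are the two molecules? In the ylide, N7 bears a formal positive charge and a methyl group. A single bond joins N7 to C5, a methylene end with a formal negative charge, and a double bond joins N7 to C9, which bears one hydrogen and an acetyl group attached through C4. The alkyne is terminal: C2 bears one hydrogen, and C8 bears a cyclopropyl group.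

What else changes in the drawing? C2-C8 drops to a double bond, and the carbon-nitrogen double bond of the ylide drops to a single bond. The formal charges are gone from the product.

What is new in the product? A five-membered ring holds N7, C5, C8, C2 and C9, with N7 a neutral ring nitrogen, C5 a ring methylene and C9 a new stereocentre.

Electronic energies in the gas phase, barriers from the separated molecules; both levels on geometries from B3LYP-D3(BJ)/def2-SVP. At M06-2X/def2-TZVP this step's barrier is 7.0 kcal/mol, at ωB97M-V/def2-TZVP 6.0 kcal/mol: a move by -1.0 kcal/mol. The moves of 209 steps computed alike in its class have the median -0.7 kcal/mol; the middle eight tenths reach from -1.1 kcal/mol to -0.4 kcal/mol: this step lies inside that span. What carries over to a next step computed alike is the barrier at M06-2X/def2-TZVP plus the class's median, with an allowance of 0.4 kcal/mol, as an estimate of the barrier at ωB97M-V/def2-TZVP: in the class itself that held for eight of ten or more of the steps. If nothing is added, this step's barrier at M06-2X/def2-TZVP is 1.0 kcal/mol off the one at ωB97M-V/def2-TZVP; once the median is added the distance is 0.3 kcal/mol (the sum: 6.3 kcal/mol): within the allowance. This step is one of the 209 steps counted.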